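`C[CH:7]=[N+:2]=[N-:1].CC(=O)[C:8](C)=[CH2:5]`

At the saddle point of this step the reacting atoms form a ring of five: C7, N2, N1, C8 and C5. They come from two small molecules, and the whole change is drawn as `C[CH:7]=[N+:2]=[N-:1].CC(=O)[C:8](C)=[CH2:5]>>CC(=O)[C@@:8]1(C)[N:1]=[N:2][C@H:7](C)[CH2:5]1`. As a synthetic chemist I read the partners before anything else. On one side stands the diazo compound `C[CH:7]=[N+:2]=[N-:1]`, where C7 carries a methyl group and a hydrogen and is joined to N2, with N1 at the end of the chain. On the other side stands the alkene `CC(=O)[C:8](C)=[CH2:5]`: C5 is a methylene end, and C8 carries a methyl group and an acetyl group. The product is `CC(=O)[C@@:8]1(C)[N:1]=[N:2][C@H:7](C)[CH2:5]1`. Two bonds form, C7-C5 and N1-C8. C5-C8 drops to a single bond, and C7-N2 drops to a single bond.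

The step drawn here, read from left to right, is a 1,3-dipolar cycloaddition of a diazo compound to an alkene.

The carbonyl group on C8 stays out of the bond changes. At the saddle point it is s-cis, with its oxygen on the same side of its bond to C8 as the double bond C5-C8.

Before I plan around a step like this, I want answers to a few plain questions. How high is the barrier? How far does that number depend on the level chosen? And what happens to the reaction energy from level to level?

The saddle point and the minima on both sides were optimised at B3LYP-D3(BJ)/def2-SVP. Every other level here is a single point on those geometries. The setting, unless another is named: electronic energy, B3LYP-D3(BJ)/def2-SVP, the gas phase, with a barrier measured from the separated molecules.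

Two of the other levels differ from the geometry's level in the basis set alone, and I take these two to begin with. Going from B3LYP-D3(BJ)/def2-SVP to B3LYP-D3(BJ)/6-31G(d)//B3LYP-D3(BJ)/def2-SVP, in electronic energy in the gas phase, moves the barrier, counted from the separated molecules, by 0.9 kcal/mol: the two values count as about the same. Now the second basis set. Going from B3LYP-D3(BJ)/def2-SVP to B3LYP-D3(BJ)/def2-TZVP//B3LYP-D3(BJ)/def2-SVP, in electronic energy in the gas phase, raises the barrier, counted from the separated molecules, by 2.4 kcal/mol.

The remaining two levels differ in the functional as well. Going from B3LYP-D3(BJ)/def2-SVP to M06-2X/6-31G(d)//B3LYP-D3(BJ)/def2-SVP, in electronic energy in the gas phase, raises the barrier, counted from the separated molecules, by 1.9 kcal/mol. That leaves one level. Going from B3LYP-D3(BJ)/def2-SVP to ωB97M-V/def2-TZVP//B3LYP-D3(BJ)/def2-SVP, in electronic energy in the gas phase, raises the barrier, counted from the separated molecules, by 3.8 kcal/mol.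

Those were the shifts, and a chemist reading a paper also wants the barriers themselves, taken in the same order. With the saddle point and the minima on both sides kept as optimised at B3LYP-D3(BJ)/def2-SVP, the barrier in electronic energy above the separated molecules in the gas phase comes to 4.8 kcal/mol at B3LYP-D3(BJ)/def2-SVP, 3.9 kcal/mol at B3LYP-D3(BJ)/6-31G(d), 7.2 kcal/mol at B3LYP-D3(BJ)/def2-TZVP, 6.7 kcal/mol at M06-2X/6-31G(d) and 8.6 kcal/mol at ωB97M-V/def2-TZVP.

The last question concerns the two sides of the reaction: how much energy separates the two starting molecules from the ring product? The calculation starts from a reaction energy that comes to -34.5 kcal/mol between the separate, relaxed molecules of the two sides, in electronic energy at B3LYP-D3(BJ)/def2-SVP in the gas phase. Next comes a reaction energy that comes to -37.5 kcal/mol between the separate, relaxed molecules of the two sides, in electronic energy at B3LYP-D3(BJ)/6-31G(d)//B3LYP-D3(BJ)/def2-SVP in the gas phase. Then comes a reaction energy that comes to -30.1 kcal/mol between the separate, relaxed molecules of the two sides, in electronic energy at B3LYP-D3(BJ)/def2-TZVP//B3LYP-D3(BJ)/def2-SVP in the gas phase. The fourth entry is a reaction energy that comes to -43.2 kcal/mol between the separate, relaxed molecules of the two sides, in electronic energy at M06-2X/6-31G(d)//B3LYP-D3(BJ)/def2-SVP in the gas phase. The final level gives a reaction energy that comes to -40.7 kcal/mol between the separate, relaxed molecules of the two sides, in electronic energy at ωB97M-V/def2-TZVP//B3LYP-D3(BJ)/def2-SVP in the gas phase.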